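`CC(C)(C)O/[C:4]([C:9](C)=[O:8])=[C:5](\C)[CH3:3]`

As someone who makes these things, I read the drawing first. The carbonyl carbon C9 carries O8 and a methyl group, and its neighbour C4 carries a tert-butoxy group. C4 is double-bonded to C5, which carries two methyl groups, and one of these is C3. H3 sits on C3.

The reaction as drawn is `CC(C)(C)O/[C:4]([C:9](C)=[O:8])=[C:5](\C)[CH3:3]>>CC(C)(C)O/[C:4](=[C:9](\C)[OH:8])[C:5](C)=[CH2:3]`. H3-C3 breaks and H3-O8 forms. C3-C5 rises to a double bond, C5-C4 drops to a single bond, C4-C9 rises to a double bond and C9-O8 drops to a single bond. The step drawn here, read from left to right, is a [1,5] sigmatropic shift of hydrogen from a methyl group, cis to the carbonyl group, to the oxygen of an enone or enal, giving a dienol.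

The forecaster reasoned that C3 and O8 would have to come within reach as a carbon-hydrogen bond stretched. The barrier was expected to come from the cost of the cyclic arrangement set against the help of conjugation. The forecaster reasoned that the dienol would lie above its ketone, so the step should run uphill. The forecaster concluded that the transition state would be late. The forecaster pictured H3 caught between two partners in a cyclic array. It reasoned that breaking and making would be coupled, so the two bonds should change together. The energy should go up smoothly to a single maximum and come down with no shoulder, so the forecaster expected one stage.

Now the calculation. What follows is electronic energy at B3LYP-D3(BJ)/def2-SVP in the gas phase, with each barrier counted from the minimum at the reactant end of the path, wherever nothing else is named. Bond orders are Wiberg bond orders in the IAO basis and charges are IAO charges.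

The atoms to watch are O8, H3 and C3. At 25% of the stretch of the path in which the bonds change, the electronic energy at B3LYP-D3(BJ)/def2-SVP in the gas phase is 17.2 kcal/mol above the minimum at the reactant end of the path, with H3-O8 at 1.53 Å (bond order 0.15), H3-C3 at 1.15 Å (0.75).

Where does the transition state lie? 44% of the stretch of the path in which the bonds change lies before the transition state. The blind forecast that the transition state would be late does not hold: judged by how far the bond changes have come at the transition state, 55% on average (under 40% early, over 60% late), the transition state is central; the per cent of the stretch says where it lies on the way, which is another measure.

How high is the top of the path? The calculation gives a barrier that comes to 29.9 kcal/mol above the minimum at the reactant end of the path, in electronic energy at ωB97M-V/def2-TZVP//B3LYP-D3(BJ)/def2-SVP in the gas phase. The path itself carries a barrier that comes to 26.3 kcal/mol above the minimum at the reactant end of the path, in electronic energy at B3LYP-D3(BJ)/def2-SVP in the gas phase. The blind forecast of 39.0 kcal/mol for the barrier in electronic energy above the minimum at the reactant end of the path at B3LYP-D3(BJ)/def2-SVP in the gas phase was 12.7 kcal/mol too high.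

Now the sequence. The blind forecast that the two bonds would change together along the path is left without a verdict here.

As for the profile, the forecast that the path would run in one stage holds: along the path the bonds change in one stage.

On the other side of the top, the atoms to look at are again O8, H3 and C3. At 94% of the stretch of the path in which the bonds change, the electronic energy at B3LYP-D3(BJ)/def2-SVP in the gas phase is 16.2 kcal/mol above the minimum at the reactant end of the path, with H3-O8 at 0.98 Å (bond order 0.76), H3-C3 at 1.86 Å (0.08). At 94% of that stretch the path is not yet at its end: the energy there lies 4.3 kcal/mol above the minimum at the product end of the path. The step shows an 11.9 kcal/mol reaction energy between the minima at the two ends of the path, in electronic energy at B3LYP-D3(BJ)/def2-SVP in the gas phase.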